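In `C/[N+:2]([CH2-:1])=[CH:3]\C#N.CC[C:8]#[CH:6]>>CC[C:8]1=[CH:6][CH2:1][N:2](C)[C@@H:3]1C#N`, one reactant is an azomethine ylide built on N2. N2 carries a methyl group and a positive formal charge; it is joined by a single bond to C1, a methylene end with a negative formal charge, and by a double bond to C3. C3 holds one hydrogen and the cyano group. The other reactant is a terminal alkyne: C6 holds one hydrogen, C8 holds the ethyl group, and a triple bond joins them. Each reactant thus presents two carbon ends that bear different groups. The product as drawn settles the pairing: the carbon with the cyano group is bonded to the carbon with the ethyl group, and the methylene carbon to the carbon with the hydrogen. So C3-C8 and C1-C6 are the two new bonds, both between carbons. Counting round the product gives C8, C6, C1, N2 and C3, a five-membered ring with one nitrogen. The ethyl and cyano groups stand on the neighbouring ring atoms C8 and C3, while C1 and C6 carry hydrogens alone besides their ring bonds. C8-C6 drops to a double bond, and this double bond lies within the ring. C1-N2 is drawn as a single bond on both sides of the arrow. The product is neutral as drawn, and N2 has three single bonds: to C1, to C3 and to the methyl group. C3 is bonded to a hydrogen, the cyano group, N2 and C8, four different groups, and is drawn as a stereocentre. Every atom of both reactants stands in the product, so the change is a cycloaddition that joins a three-atom unit to a two-atom unit. Energies are electronic, at B3LYP-D3(BJ)/def2-SVP; the barrier is counted from the complex of the two partners; each number in a solvent rests on single points at the gas-phase geometries and is set against the gas phase; 0.5 kcal/mol or less counts as about the same. The calculation gives this step a barrier of 6.7 kcal/mol in the gas phase. Acetonitrile raises the barrier by 1.3 kcal/mol in the conductor-like model and raises it by 1.5 kcal/mol in SMD. Toluene raises the barrier by 0.7 kcal/mol in the conductor-like model and raises it by 0.7 kcal/mol in SMD. Acetonitrile leaves the barrier 0.6 kcal/mol above where toluene leaves it, both in the conductor-like model. The charges are IAO charges. The labelled atoms are C1, N2 and C3 of the ylide and C6 and C8 of the alkyne; at them C3-C8 forms, C1-C6 forms and C8-C6 drops to a double bond. Signs aside, the labelled atoms bear 0.14 e less charge at the transition state than at the reactant end of the path. Take 100 steps computed alike whose labelled atoms bear over 0.10 e less charge, signs aside, at the transition state: acetonitrile in the conductor-like model lowers the barrier in 31 of them, leaves it about the same in 36 and raises it in 33; this step is among the 33 with the higher barrier; in SMD acetonitrile raises this step's barrier.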